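When the nitrone `C/[N+:9]([O-:4])=[CH:6]/c1ccc(F)cc1` adds across the alkyne `c1coc([C:8]#[CH:1])c1`, which of the two possible orientations has the lower barrier, and how do the two transition states compare?

Start with the groups on the reacting atoms. In the nitrone, C6 bears a hydrogen and the fluorophenyl ring and is double-bonded to N9. The methyl group stands on N9, which carries the positive formal charge, and O4, bonded to N9, carries the negative one. In the alkyne, C8 bears the furan ring and C1 bears just a hydrogen.

The two ends of the nitrone, C6 and O4, can meet the two alkyne carbons in two ways, and either way a five-membered ring closes. On the substituted carbon at oxygen path, `C/[N+:9]([O-:4])=[CH:6]/c1ccc(F)cc1.c1coc([C:8]#[CH:1])c1>>C[N:9]1[O:4][C:8](c2ccco2)=[CH:1][C@H:6]1c1ccc(F)cc1`, C6-C1 forms and O4-C8 forms. In its product, `C[N:9]1[O:4][C:8](c2ccco2)=[CH:1][C@H:6]1c1ccc(F)cc1`, the furan ring stands on the ring carbon bonded to O4. On the substituted carbon at carbon path, `C/[N+:9]([O-:4])=[CH:6]/c1ccc(F)cc1.c1coc([C:8]#[CH:1])c1>>C[N:9]1[O:4][CH:1]=[C:8](c2ccco2)[C@H:6]1c1ccc(F)cc1`, C6-C8 forms and O4-C1 forms. In its product, `C[N:9]1[O:4][CH:1]=[C:8](c2ccco2)[C@H:6]1c1ccc(F)cc1`, the furan ring stands on the ring carbon bonded to C6, and the hydrogen-bearing C1 is bonded to O4. On both paths C6-N9 drops to a single bond, and the triple bond of the alkyne ends as a double bond.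

The forecaster reasoned that the furan ring would make the alkyne the donor partner and the nitrone the acceptor. It reasoned that the filled orbital of the alkyne should be largest at C1 and that the empty orbital of the nitrone should be largest at C6. The forecaster thought that matching these lobes would pair C6 with C1 and O4 with C8. The forecaster argued that an alkyne carbon still short of its bond to oxygen would gain from the furan ring at C8 and would find no such help at C1. It judged that keeping the furan ring away from the fluorophenyl ring would point the same way. The forecaster expected that the substituted carbon at oxygen path would have the lower barrier, and it guessed a figure for the gap.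

Unless something else is named, barriers are counted from the separated molecules and given in electronic energy, in the gas phase, at ωB97M-V/def2-TZVP//B3LYP-D3(BJ)/def2-SVP. On the two barriers, the blind forecast that the substituted carbon at oxygen path would have the lower barrier does not hold: the barrier in electronic energy above the separated molecules at ωB97M-V/def2-TZVP//B3LYP-D3(BJ)/def2-SVP in the gas phase on the substituted carbon at oxygen path, 15.3 kcal/mol, is higher than that on the substituted carbon at carbon path, 12.3 kcal/mol. The blind forecast of 2.0 kcal/mol for the gap by which the substituted carbon at oxygen path would lie below the other, both barriers taken in electronic energy above the separated molecules at ωB97M-V/def2-TZVP//B3LYP-D3(BJ)/def2-SVP in the gas phase, came out 5.0 kcal/mol too large.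

The substituted carbon at carbon path is favoured over the substituted carbon at oxygen path, of the paths computed, and the barrier in electronic energy above the separated molecules at ωB97M-V/def2-TZVP//B3LYP-D3(BJ)/def2-SVP in the gas phase of the substituted carbon at oxygen path lies 3.0 kcal/mol above that of the substituted carbon at carbon path. At the product side, the reaction energy in electronic energy between the separate, relaxed molecules of the two sides at ωB97M-V/def2-TZVP//B3LYP-D3(BJ)/def2-SVP in the gas phase on the substituted carbon at carbon path, -49.4 kcal/mol, is lower than that on the substituted carbon at oxygen path, -48.2 kcal/mol.

How do the two transition states compare? The bond changes at both are described next, and the charges are IAO charges and the bond orders are of Wiberg's kind, in the IAO basis, at B3LYP-D3(BJ)/def2-SVP. The transition state is early in both paths. The two paths are about the same in the mean share of their change in bond order that the two forming bonds have made, the charge on C6 and the charge on O4, all at the transition state.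

The paths part in their synchronicity: the synchronicity at the transition state of the substituted carbon at oxygen path, 0.82, is smaller than that at the transition state of the substituted carbon at carbon path, 0.92. The alkyne carbons give the second contrast. The substituted carbon at carbon path shows a charge of -0.13 e on C8 at the transition state of the substituted carbon at carbon path and a charge of -0.13 e on C1. The substituted carbon at oxygen path shows a charge of -0.01 e on C8 at the transition state of the substituted carbon at oxygen path and a charge of -0.24 e on C1.

Last, for the same two transition states, the barrier in electronic energy above the separated molecules at B3LYP-D3(BJ)/def2-SVP in the gas phase on the substituted carbon at carbon path, 7.8 kcal/mol, is lower than that on the substituted carbon at oxygen path, 11.0 kcal/mol.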